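The bonds to be made and broken can be read straight off this reaction: `CCOC(=O)[C:6]1=[C:1](C(=O)OC)[C:8](=[O:5])[C:3](=[O:4])[O:10]1>>CCOC(=O)[C:6]([C:1](C(=O)OC)=[C:8]=[O:5])=[O:10].[C-:3]#[O+:4]`. Two bonds break, O10-C3 and C3-C8. None forms between atoms that start apart; what gets made is extra bond order between atoms that are already joined.

On the left stands a five-membered ring of C6, C1, C8, C3 and O10, with O10 as the one ring oxygen. C6 and C1 share the ring's carbon-carbon double bond, and each carries an ester group: the ethyl ester on C6, the methyl ester on C1. C8 and C3 are neighbouring ring carbonyl carbons, C8 bearing O5 and C3 bearing O4. C3 is also tied to O10, so that side of the ring is a cyclic ester.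

Cut O10-C3 and C3-C8, and C3 has nothing left but O4. That pair walks off as carbon monoxide, `[C-:3]#[O+:4]`, and C3-O4 ends as a triple bond. What remains is an open chain, `CCOC(=O)[C:6](=[O:10])[C:1](=[C:8]=[O:5])C(=O)OC`, and the bookkeeping has to come out at each atom. O10 has lost one of its two single bonds, so O10-C6 rises to a double bond. C1-C6 drops to a single bond, and C6 is now a ketone carbon standing between the ethyl ester and C1. C8 has lost its ring neighbour C3, so C8-C1 rises to a double bond. C8 keeps O5 and ends with two double bonds, one to C1 and one to O5: a ketene, with the methyl ester still on C1. All of this happens in the same step, and what I want to know is what that unravelling costs.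

Each number in a solvent rests on single points at the gas-phase geometries, in electronic energy at B3LYP-D3(BJ)/def2-SVP, and is set against the gas phase; the barrier is counted from the minimum at the reactant end of the path; up to 0.5 kcal/mol counts as about the same. The calculation finds a barrier of 23.0 kcal/mol in the gas phase for this step. With the conductor-like model, acetonitrile raises the barrier by 2.0 kcal/mol; toluene raises it by 1.2 kcal/mol. With SMD, acetonitrile raises the barrier by 3.2 kcal/mol; toluene raises it by 2.1 kcal/mol. Between the conductor-like model and SMD the barrier differs most for acetonitrile: by 1.2 kcal/mol, SMD's being the higher. By charge is meant the IAO charge. As drawn, the labelled atoms are the ring atoms C6, C1, C8, C3 and O10 and the carbonyl oxygens O4 and O5; at them O10-C3 and C3-C8 break, O10-C6 and C8-C1 rise to double bonds, C1-C6 drops to a single bond and C3-O4 ends as a triple bond. At the transition state the labelled atoms bear about as much charge, signs aside, as at the reactant end of the path. Take 100 steps computed alike whose labelled atoms bear about as much charge, signs aside, at the transition state: acetonitrile in the conductor-like model lowers the barrier in 46 of them, leaves it about the same in 36 and raises it in 18; this step is among the 18 with the higher barrier; in SMD acetonitrile raises this step's barrier.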